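Which bonds have to be made and which have to be broken in this step, `CC(=O)O/[CH:9]=[CH:5]\[CH:1]=[CH:3]/[CH:4]=[CH2:2]>>CC(=O)O[C@H:9]1[CH2:2][CH:4]=[CH:3][CH:1]=[CH:5]1`? One bond has to be made, C2-C9, and none has to be broken outright.

The step drawn here, read from left to right, is a 6 pi electrocyclic ring closure.

Take the left side of the arrow. The reactant, `[CH2:2]=[CH:4]/[CH:3]=[CH:1]\[CH:5]=[CH:9]/OC(C)=O`, is an open chain of six carbons, and its atoms run in the order C9, C5, C1, C3, C4, C2. Three double bonds lie along that chain, with two single bonds between them: C9 is double-bonded to C5, C1 to C3, and C4 to C2.

What stands at the two ends of the chain? C9 bears an acetoxy group, joined through its ester oxygen, and one hydrogen. C2 is a bare methylene end, with two hydrogens and no other group. The four carbons between them, C5, C1, C3 and C4, hold one hydrogen each and bear no substituent.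

Now the right side. The product, `CC(=O)O[C@@H:9]1[CH:5]=[CH:1][CH:3]=[CH:4][CH2:2]1`, is a cyclohexadiene with an acetoxy group on its ring, and that ring has six members, all of them carbon. Walk round it and you meet C9, C2, C4, C3, C1 and C5, and then C9 again.

What has happened to each bond on the way there? C2-C9 forms and closes the ring. C5-C9 drops to a single bond. C3-C1 drops to a single bond. C2-C4 drops to a single bond. C4-C3 rises to a double bond, and C1-C5 rises to a double bond. So the three double bonds of the chain have become two double bonds in the ring, and these two are joined by the single bond C3-C1.

And the two atoms of the new bond? C9 now holds four single bonds, to the ester oxygen, to hydrogen, to C5 and to C2, and it is drawn as a stereocentre. C2 has become a ring methylene between C9 and C4. The acetoxy group stays on C9, and none of its own bonds is on the list of changes. One partner of the new bond thus carries the oxygen substituent, and the other carries hydrogens alone.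

Counted from the minimum at the reactant end of the path, the energies are electronic, at B3LYP-D3(BJ)/def2-SVP in the gas phase; how far a bond has come is measured by the share made of its change in Wiberg bond order from end to end of the path.

The step has a barrier of 26.6 kcal/mol and a reaction energy of -21.9 kcal/mol.

At the saddle point C2-C9 measures 2.28 Å (bond order 0.40).

The 174 steps of its class, computed alike, have a median of 40% for how far the forming bond has come at the saddle point, and eight of ten lie between 37% and 41%; here it is 39%: this step lies inside that span.

Of these steps the half with a reaction energy of -22.7 kcal/mol or under has its saddle points at a median of 41%, the other half at 39%: 2 points apart, the more downhill half the further along, but step by step the tie is weak (a correlation of -0.45 between reaction energy and progress; short of -0.50): in this class the two halves do not part clearly; this step is of the less downhill half.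

Taken class by class, 87 classes computed alike: the classes' saddle points lie at a median of 27% in the third with the most downhill median reaction energies (-107.9 kcal/mol to -31.5 kcal/mol), 39% in the middle third, 51% in the third at the uphill end (-9.5 kcal/mol to +39.7 kcal/mol); this step's class, at -22.7 kcal/mol, belongs to the middle third; for related steps textbooks know this direction, the more downhill the earlier the saddle point, as the Hammond postulate; inside this step's own class, as said, the halves do not show it.

On a next step of this step's class allow for 3 points to either side of the class's median: eight of ten or more of its steps lie within that.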